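`n1[n:3]([c:8](-[c:4]2[c:9]([CH3:6])nc([s:5]2)-c2ccccc2)[cH:1]c1)-[c:2]1[cH:10]cc(S(N)(=O)=O)cc1`

The groups beside the moving part come first, on the thiazole and pyrazole rings joined at C4-C8: `n1[n:3]([c:8](-[c:4]2[c:9]([CH3:6])nc([s:5]2)-c2ccccc2)[cH:1]c1)-[c:2]1[cH:10]cc(S(N)(=O)=O)cc1`. Next to the axis, C9 bears a methyl group, S5 is bare, N3 bears an aryl ring and C1 bears a hydrogen. That aryl ring on N3 carries a sulfonamide opposite C2, and the thiazole carries a phenyl ring on the carbon between S5 and its nitrogen. Both energies and geometries were computed with a neural network potential named OrbMol v2. Both rings at the moving bond have five members, and C4-C8 joins them directly. The motion is the passage of two joined aromatic rings through one plane. Going through the plane brings C9 past C1 and S5 past N3. The passage with C9 facing N3 was not computed.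

The drawing leaves several things open. How far do the two ring planes stand apart at each end of the motion? How near do the methyl group and the pyrazole hydrogen come at the crossing, and how near do S5 and the aryl carbon come? Does the angle at C4 open up, does the axis stretch, and does the aryl ring on N3 stay still? What does the passage cost, and which end lies lower?

Take the shape first. The angle between the two ring planes goes from about 60° before the turn to 0° in the transition structure and to about 65° after the turn. The torsion angle C9-C4-C8-N3 measures 180° in the transition state. At the transition state, where C9 meets C1, H6···H1 is down to 2.25 Å, and at the transition state, where S5 meets N3, S5···C2 is down to 2.99 Å. The angle C9-C4-C8 reads 127° in the transition structure, against 128° before the turn and 128° after the turn. C4-C8 stays at 1.46 Å throughout. N3-C2 turns as well on the way.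

Now the energies. Barriers start from the starting form, in gas-phase electronic energy, unless noted. The passage carries a barrier of 3.7 kcal/mol in electronic energy. One initial conformer underlies the barrier. The same passage has a barrier of 4.5 kcal/mol in free energy at 298 K, low modes treated after Grimme. The potential stands in for ωB97M-V/def2-TZVPD. End minus start is 0.1 kcal/mol in electronic energy, too little to call one the lower. In free energy at 298 K, end minus start is -0.1 kcal/mol.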